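In `[OH+]=C([CH:9]=[CH2:8])/[C:1](C(F)(F)F)=[CH:5]/F>>OC1=[C:1](C(F)(F)F)[C@@H:5](F)[CH2:8][CH+:9]1`, C5 bears a fluorine and a hydrogen, C1 bears a trifluoromethyl group, C9 bears one hydrogen, and C8 is a methylene end with two hydrogens. The step drawn here, read from left to right, is a Nazarov cyclisation. The reactant `[CH2:8]=[CH:9]C(=[OH+])/[C:1](=[CH:5]/F)C(F)(F)F` is a ketone protonated on oxygen: the carbon-oxygen bond is drawn double, the oxygen carries one hydrogen, and the formal positive charge is drawn on that oxygen. The carbon of this group, which has no label, stands between two alkene units. On one side lies the vinyl group, with C9 attached to the central carbon and C8 at the open end. On the other side lies C1, attached to the central carbon and joined by a double bond to C5. C8 and C5 are the two ends of an open chain of five carbons, each of them two bonds from the central carbon. In this step, C8-C5 forms, C8-C9 drops to a single bond, and C1-C5 drops to a single bond. The product `OC1=[C:1](C(F)(F)F)[C@@H:5](F)[CH2:8][CH+:9]1` contains a five-membered carbocycle built from those five carbons. New in it is the C8-C5 bond, which makes C8 a ring methylene group. C5 now bears its fluorine and hydrogen on a saturated ring carbon, drawn with a defined configuration. A new double bond joins C1, still bearing the trifluoromethyl group, to the central carbon, which now carries a hydroxyl group. C9 now bears the formal positive charge. Geometries from B3LYP-D3(BJ)/def2-SVP; on them electronic energies in the gas phase, barriers from the reactant at its lowest located minimum. 20.4 kcal/mol at B3LYP-D3(BJ)/def2-SVP, 19.5 kcal/mol at B3LYP-D3(BJ)/def2-TZVP: this step's barrier moves by -0.9 kcal/mol between the two. The class's own record, 73 steps computed alike: a median move of -0.4 kcal/mol, eight of ten from -1.4 kcal/mol to +0.2 kcal/mol: this step lies inside that span. The class's median move, -0.4 kcal/mol, is small: what counts on a next step of this class computed alike is the allowance: the barrier at B3LYP-D3(BJ)/def2-SVP with the median added came within 1.0 kcal/mol of the barrier at B3LYP-D3(BJ)/def2-TZVP in eight of ten or more of these steps. On this step itself 20.4 kcal/mol with the median added gives 20.0 kcal/mol, 0.5 kcal/mol from the 19.5 kcal/mol at B3LYP-D3(BJ)/def2-TZVP: within that allowance; with nothing added the two barriers lie 0.9 kcal/mol apart; this step is itself among the 73 steps counted.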